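We put the step on the board: `C[C:4]#[N+:5][O-:3].COC(=O)[C:2]1=[CH:7]C(=O)C=CC1=O>>COC(=O)[C@:2]12C(=O)C=CC(=O)[C@H:7]1[O:3][N:5]=[C:4]2C`. At first sight the forecaster thought that this ring double bond would be strongly electron-poor. It reasoned that C2 would feel both the ester group and the adjacent ring carbonyl, and it reasoned that C7 would feel the other carbonyl through the ring.

Let us read the drawing slowly before we go on. As drawn, from left to right, this step is a 1,3-dipolar cycloaddition of a nitrile oxide to an alkene. Partner A is `C[C:4]#[N+:5][O-:3]`, which bears O3, C4 and N5, and partner B is `COC(=O)[C:2]1=[CH:7]C(=O)C=CC1=O`, which bears C2 and C7. In the six-membered ring of partner B, C2 carries the ester group and a ring carbonyl, and C7 carries a hydrogen and the other ring carbonyl. In partner A, C4 carries the methyl group and is joined to N5, which is joined to O3. Two bonds form, C4-C2 and O3-C7, and these close a ring of five atoms. As drawn, C2-C7 drops to a single bond, and C4-N5 is triple on the left and double on the right.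

Back to the forecaster, then. The forecaster reasoned that a small nitrile oxide should add readily to such an alkene. It thought that the electron-poor alkene would lower the frontier-orbital gap. It judged that the lost conjugation of the ring would not cost much. From these points the forecaster guessed a figure for the barrier. Turning to the lengths, the forecaster mistook the carbon end of the dipole for the more nucleophilic terminus, which in a nitrile oxide is the oxygen. It also mistook C2 for the most activated carbon, though the ester group on C2 makes C7 the more electrophilic of the two. It expected C4-C2 to be shorter than O3-C7. The forecaster concluded that an exothermic step should have an early transition state.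

We turn to the calculated structures. The saddle point between the two sides has a single imaginary frequency of 402i cm-1, and the path has a single stage. At that point the reacting atoms form a ring of five atoms, and the exocyclic carbonyl group on C2 is s-cis. In the motion across the saddle, C4-C2 makes up 61% of the stretching of the two forming bonds in the imaginary mode, and O3-C7 makes up 39% of the stretching of the two forming bonds in the imaginary mode.

Take the carbon-carbon contact: the optimised structure has C4-C2 at 2.20 Å at the transition state. The forecast of 2.22 Å for C4-C2 came out 0.02 Å too long, which counts as a hit. The oxygen-carbon contact stands with O3-C7 at 2.09 Å. The forecast of 2.35 Å for O3-C7 came out 0.26 Å too long. For scale, the product has C4-C2 at 1.54 Å at the product end of the path and O3-C7 at 1.44 Å.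

Distances leave the electrons out, and a second measure goes on the board: the bond orders are of Wiberg's kind, in the IAO basis and the charges are IAO charges, at B3LYP-D3(BJ)/def2-SVP. The forming bonds stand at a bond order of 0.29 for C4-C2 at the transition state and a bond order of 0.33 for O3-C7. On the old bonds we find a bond order of 2.11 for C4-N5, a bond order of 1.41 for C2-C7 and a bond order of 1.36 for N5-O3. How far along is each new bond? C4-C2 has made 31% of its change in bond order, and O3-C7 has made 35% of its change in bond order. The saddle point has a synchronicity of 0.94 at the transition state, and at the transition state, O3-C7 and C4-C2 are about equally far along. The two forming bonds have made 33% of their change in bond order on average at the transition state. The blind forecast that the transition state would be early holds: this is an early transition state.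

Now we look at the frontier orbitals of the two molecules. Partner A offers the HOMO of partner A at -6.8 eV at B3LYP-D3(BJ)/def2-SVP, and partner B offers the LUMO of partner B at -3.9 eV at B3LYP-D3(BJ)/def2-SVP. The gap from the HOMO of partner B to the LUMO of partner A at B3LYP-D3(BJ)/def2-SVP, 8.3 eV, is larger than the gap from the HOMO of partner A to the LUMO of partner B at B3LYP-D3(BJ)/def2-SVP, 3.0 eV. Charge moves between the two: partner A has given up 0.12 e of charge at the transition state, and partner B has taken up 0.12 e of charge at the transition state.

What remains on our list is energy. What follows is electronic energy at ωB97M-V/def2-TZVP on geometries from B3LYP-D3(BJ)/def2-SVP in the gas phase, with each barrier counted from the separated molecules, wherever nothing else is named. Bending the partners into place has its price: the electronic distortion energy of partner B at B3LYP-D3(BJ)/def2-SVP in the gas phase, 6.2 kcal/mol, is smaller than that of partner A, 21.6 kcal/mol. Set against that price stands an electronic interaction energy of -26.6 kcal/mol between the two distorted partners at the transition state at B3LYP-D3(BJ)/def2-SVP in the gas phase. The step as a whole carries a reaction energy that comes to -43.5 kcal/mol in electronic energy between the separate, relaxed molecules of the two sides at ωB97M-V/def2-TZVP//B3LYP-D3(BJ)/def2-SVP in the gas phase. That leaves the height of the saddle point itself. Keeping the structures of the saddle point and of the minima on both sides as B3LYP-D3(BJ)/def2-SVP gave them, the barrier in electronic energy above the separated molecules in the gas phase is 10.3 kcal/mol at B3LYP/6-31G(d), 6.5 kcal/mol at M06-2X/6-311+G(d,p), 4.5 kcal/mol at PBE0-D3(BJ)/def2-TZVP and 5.8 kcal/mol at ωB97M-V/def2-TZVP. The blind forecast of 10.0 kcal/mol for the barrier in electronic energy above the separated molecules at ωB97M-V/def2-TZVP//B3LYP-D3(BJ)/def2-SVP in the gas phase came out 4.2 kcal/mol too high.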